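Take the drawing, and nothing beyond it: `O=C(C(F)(F)F)/[CH:5]=[CH:2]\[O:6][CH2:8][C:1]#[CH:3]>>O=C(C(F)(F)F)[C@H:5]([CH:3]=[C:1]=[CH2:8])[CH:2]=[O:6]`. In the reactant, the trifluoroacetyl group sits on C5, and C5 is joined by a double bond to C2. C2 carries O6, O6 is joined to the methylene carbon C8, and C8 is bonded to the alkyne carbon C1, with C3 as the terminal alkyne carbon. As drawn, from left to right, this step is a propargyl Claisen-type [3,3]-sigmatropic rearrangement to an allene. Read from the two sides, C5-C3 forms and O6-C8 breaks, C2-O6 rises to a double bond, C8-C1 rises to a double bond, C1-C3 drops from a triple to a double bond and C5-C2 drops to a single bond. The reacting atoms C5, C2, O6, C8, C1 and C3 form a ring of six atoms at the transition state.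

The forecaster reasoned that stretching O6-C8 would separate charge across the two fragments. It argued that the trifluoroacetyl group on C5 would stabilise the negative end very well. The forecaster concluded that O6-C8 should change before C5-C3. The propargyl fragment should be a poor cation, and that should keep the path in a single concerted stage through one saddle. The forecaster expected a clearly exothermic step to pull the transition state toward the reactant side. Even so, the transition state should lie near the middle. The trifluoroacetyl group should also lower the barrier.

Now test all of that against the calculation. What follows is electronic energy at B3LYP-D3(BJ)/def2-SVP in the gas phase wherever nothing else is named, with each barrier counted from the minimum at the reactant end of the path. By bond order is meant the Wiberg bond order in the IAO basis, by charge the IAO charge. How far apart are C5 and C3 near the start of the stretch, and how much of O6-C8 stands there? At 4% of the stretch of the path in which the bonds change the electronic energy at B3LYP-D3(BJ)/def2-SVP in the gas phase is 16.0 kcal/mol above the minimum at the reactant end of the path, with C5-C3 at 2.53 Å (bond order 0.06), O6-C8 at 1.50 Å (0.84). Where does the transition state sit? The transition state lies at 36% of the stretch of the path in which the bonds change. And what do C5-C3 and O6-C8 show at that point? At 36% of the stretch of the path in which the bonds change the electronic energy at B3LYP-D3(BJ)/def2-SVP in the gas phase is 27.4 kcal/mol above the minimum at the reactant end of the path, with C5-C3 at 2.20 Å (bond order 0.32), O6-C8 at 1.86 Å (0.46). The blind forecast that the transition state would be central holds: the two forming and breaking bonds have made 41% of their change in bond order at the transition state, on average: by that measure (under 40% early, over 60% late) it is central; where it lies on the way, in per cent of the stretch, is another measure.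

How high is that transition state? The calculation arrives at a barrier of 30.8 kcal/mol in electronic energy above the minimum at the reactant end of the path at ωB97M-V/def2-TZVP//B3LYP-D3(BJ)/def2-SVP in the gas phase. Beside it stands a barrier of 27.4 kcal/mol in electronic energy above the minimum at the reactant end of the path at B3LYP-D3(BJ)/def2-SVP in the gas phase. The blind forecast of 24.0 kcal/mol for the barrier in electronic energy above the minimum at the reactant end of the path at B3LYP-D3(BJ)/def2-SVP in the gas phase lies 3.4 kcal/mol under the calculated value.

Do O6-C8 and C5-C3 move one after the other, or together? O6-C8 is half changed at 37% of the stretch of the path in which the bonds change, and C5-C3 is half changed at 49% of that stretch. The blind forecast that O6-C8 would change before C5-C3 along the path has the numbers leaning in its favour: they put O6-C8 ahead, though not by enough on every measure for a firm call. And does anything break the path into separate stages? The forecast that the path would run in one stage holds: the path has a single stage.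

What remains of O6-C8 deep in the stretch, and how short is C5-C3 there? At 96% of the stretch of the path in which the bonds change the electronic energy at B3LYP-D3(BJ)/def2-SVP in the gas phase is 1.3 kcal/mol below the minimum at the reactant end of the path, with C5-C3 at 1.56 Å (bond order 0.90), O6-C8 at 2.46 Å (0.03). The point at 96% of that stretch is not the path's end: its energy stands 14.2 kcal/mol above the minimum at the product end of the path. The whole step carries a -15.5 kcal/mol reaction energy in electronic energy between the minima at the two ends of the path at B3LYP-D3(BJ)/def2-SVP in the gas phase.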